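The question is how high the barrier of the step `C[N+:9](=[CH2:4])[CH2-:5].OC[C:1]#[CH:7]>>C[N:9]1[CH2:4][CH:7]=[C:1](CO)[CH2:5]1` stands, how long C4-C7 and C5-C1 are at the transition state, and where on the path that transition state lies.

The forecaster reasoned at once that the unit of C4, N9 and C5 would be extremely reactive and electron-rich, because a lone methyl group on N9 would leave its occupied orbital very high-lying. The step drawn here, read from left to right, is a 1,3-dipolar cycloaddition of an azomethine ylide to an alkyne. Partner A is `[CH2:4]=[N+:9]([CH2-:5])C`, which bears C4, C5 and N9, and partner B is `[CH:7]#[C:1]CO`, which bears C1 and C7. C4 and C5 both stand on N9, which also bears a methyl group. The triple bond joins C1 and C7, with a hydrogen on C7 and the hydroxymethyl group on C1. Two bonds form, C4-C7 and C5-C1, and they close a five-membered ring of N9, C4, C7, C1 and C5. C7-C1 drops to a double bond, and C4-N9 drops to a single bond.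

The forecaster judged partner B to be an essentially unactivated alkyne, because its hydroxymethyl group should do little to lower the acceptor orbital. It reasoned that such an alkyne would be a less willing acceptor than an electron-poor one and that bending at both carbons would add to the barrier. It judged that the reactive partner A and the reluctant partner B would together settle the height of that barrier. The forecaster assumed that C4 and C5 would be electronically equivalent, so that the alkyne alone would set any imbalance between the two new bonds. It expected C4-C7 to be the more advanced bond, because the terminal carbon C7 should carry the larger coefficient in the acceptor orbital. It expected C5-C1 to lag, because the hydroxymethyl group on C1 should resist the approach. The forecaster concluded that the strongly exothermic ring closure should place the transition state early, with both forming bonds still long.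

Now to the answer itself. In the calculation the saddle point carries a single imaginary frequency of 218i cm-1. The optimised structure has a C4-C7 distance of 2.56 Å at the transition state, and the forecast of 2.25 Å for C4-C7 turned out 0.31 Å too short. The second forming bond comes with a C5-C1 distance of 2.57 Å; the forecast of 2.45 Å for C5-C1 turned out 0.12 Å too short, which counts as a hit. Turning to the motion across the saddle point, C4-C7 makes up 54% of the stretching of the two forming bonds in the imaginary mode, and C5-C1 makes up 46% of the stretching of the two forming bonds in the imaginary mode.

The progress of the bonds needs a measure. The bond orders are of Wiberg's kind, in the IAO basis and the charges are IAO charges, at B3LYP-D3(BJ)/def2-SVP. The two new bonds stand at a C4-C7 bond order of 0.19 at the transition state and a C5-C1 bond order of 0.17. The bonds of the two partners show a C7-C1 bond order of 2.67, a C4-N9 bond order of 1.37 and an N9-C5 bond order of 1.35. C4-C7 has covered 15% of the way to its product bond order, and C5-C1 has covered 14% of the way to its product bond order. The two forming bonds have made 14% of their change in bond order on average. On the position of the saddle point, the blind forecast that the transition state would be early holds: the saddle point is early. Along the path the bonds change in one stage.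

The energies come next. Here the level is ωB97M-V/def2-TZVP//B3LYP-D3(BJ)/def2-SVP in the gas phase, energies are told in electronic energy and a barrier is measured from the complex of the two partners, save where something else is named. Among the frontier orbitals, the gap from the HOMO of partner B to the LUMO of partner A at B3LYP-D3(BJ)/def2-SVP, 7.4 eV, is larger than the gap from the HOMO of partner A to the LUMO of partner B at B3LYP-D3(BJ)/def2-SVP, 4.6 eV. Charge moves as well: partner A has given up 0.13 e of charge at the transition state, and partner B has taken up 0.13 e of charge at the transition state. Bringing the first molecule into place takes 3.2 kcal/mol of electronic energy to distort partner A into its transition-state shape at B3LYP-D3(BJ)/def2-SVP in the gas phase. The second molecule needs 4.2 kcal/mol of electronic energy to distort partner B into its transition-state shape at B3LYP-D3(BJ)/def2-SVP in the gas phase. Against these costs stands an electronic interaction energy of -12.1 kcal/mol between the two distorted partners at the transition state at B3LYP-D3(BJ)/def2-SVP in the gas phase. Over the whole step the calculation gives a reaction energy that comes to -84.0 kcal/mol in electronic energy between the minima at the two ends of the path at ωB97M-V/def2-TZVP//B3LYP-D3(BJ)/def2-SVP in the gas phase. For the height of the barrier, one set of structures, the saddle point and the minima on both sides as optimised at B3LYP-D3(BJ)/def2-SVP, gives a barrier in electronic energy above the complex of the two partners in the gas phase of 1.3 kcal/mol at B3LYP-D3(BJ)/def2-SVP, 1.7 kcal/mol at B3LYP/6-31G(d), 0.2 kcal/mol at PBE0-D3(BJ)/def2-SVP, 2.2 kcal/mol at ωB97X-D/def2-SVP and 2.1 kcal/mol at ωB97M-V/def2-TZVP. The blind forecast of 9.0 kcal/mol for the barrier in electronic energy above the complex of the two partners at ωB97M-V/def2-TZVP//B3LYP-D3(BJ)/def2-SVP in the gas phase turned out 6.9 kcal/mol too high.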